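`C=C[C:5](C(=O)OC)=[N+:2]=[N-:3].C1[CH:1]=[CH:8]1`

Student: How far does the barrier of this cycloaddition depend on the level at which it is evaluated?

Begin with the ring in which the bonds change. At the saddle point the reacting atoms form a ring of five atoms: C5, N2 and N3 of the diazo compound `C=C[C:5](C(=O)OC)=[N+:2]=[N-:3]`, and C1 and C8, the two doubly bonded carbons of cyclopropene `C1[CH:1]=[CH:8]1`. C5 carries a vinyl group and a methyl ester group. Reading the drawn structures, C5-C1 forms and N3-C8 forms. C5-N2 drops to a single bond, and C1-C8 drops to a single bond as well. The product `C=C[C@:5]1(C(=O)OC)[N:2]=[N:3][C@@H:8]2C[C@@H:1]21` holds the new ring joined to the three-membered ring along the C1-C8 edge. At the saddle point the ester carbonyl group is s-trans to the reacting C5-N2 double bond.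

Now the energies need a convention. For everything below, the level is B3LYP-D3(BJ)/def2-SVP in the gas phase and the energies are given in electronic energy, unless something else is named; a barrier is counted from the separated molecules. The saddle point and the minima on both sides were optimised there; each of the other levels is a single point on those geometries. What does going from the geometry's own level to each of the others do to the barrier? And what is the barrier itself at each one?

Take the shifts in the order of the names, beginning with a change of basis set alone: set against B3LYP-D3(BJ)/def2-SVP, B3LYP-D3(BJ)/def2-TZVP//B3LYP-D3(BJ)/def2-SVP raises the barrier, counted from the separated molecules, by 2.9 kcal/mol, both in electronic energy in the gas phase. Next comes a change of functional with the basis set of the geometry: set against B3LYP-D3(BJ)/def2-SVP, PBE0-D3(BJ)/def2-SVP//B3LYP-D3(BJ)/def2-SVP moves the barrier, counted from the separated molecules, by 0.5 kcal/mol, which counts as about the same, both in electronic energy in the gas phase. Three levels remain that share one functional. For the one whose basis set stands in none of the other levels, set against B3LYP-D3(BJ)/def2-SVP, ωB97X-D/6-311+G(d,p)//B3LYP-D3(BJ)/def2-SVP raises the barrier, counted from the separated molecules, by 4.6 kcal/mol, both in electronic energy in the gas phase. With the basis set of the geometry, set against B3LYP-D3(BJ)/def2-SVP, ωB97X-D/def2-SVP//B3LYP-D3(BJ)/def2-SVP raises the barrier, counted from the separated molecules, by 3.4 kcal/mol, both in electronic energy in the gas phase. For the final level, set against B3LYP-D3(BJ)/def2-SVP, ωB97X-D/def2-TZVP//B3LYP-D3(BJ)/def2-SVP raises the barrier, counted from the separated molecules, by 6.5 kcal/mol, both in electronic energy in the gas phase.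

With the shifts told, the barriers themselves can be set side by side as the calculation has them: on the geometries optimised at B3LYP-D3(BJ)/def2-SVP, the saddle point's and those of the minima on both sides, the barrier in electronic energy above the separated molecules in the gas phase comes to 8.2 kcal/mol at B3LYP-D3(BJ)/def2-SVP, 11.1 kcal/mol at B3LYP-D3(BJ)/def2-TZVP, 7.7 kcal/mol at PBE0-D3(BJ)/def2-SVP, 12.9 kcal/mol at ωB97X-D/6-311+G(d,p), 11.6 kcal/mol at ωB97X-D/def2-SVP and 14.7 kcal/mol at ωB97X-D/def2-TZVP.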